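`[CH2:5]=[CH:3][CH:2]=[O:6].CO[CH:9]=[CH2:7]`

The ring in which the bonds change holds six reacting atoms at the saddle point, C5, C3, C2, O6, C9 and C7, and these labels stand in the reaction `[CH2:5]=[CH:3][CH:2]=[O:6].CO[CH:9]=[CH2:7]>>CO[C@H:9]1[O:6][CH:2]=[CH:3][CH2:5][CH2:7]1`. The step drawn here, read from left to right, is a hetero-Diels-Alder reaction of a heterodiene with an alkene. In `[CH2:5]=[CH:3][CH:2]=[O:6]`, C5 is double-bonded to C3 and C2 to O6, with a single bond joining C3 and C2; in `[CH2:7]=[CH:9]OC`, C7 is double-bonded to C9, and C9 carries the methoxy group. Two new bonds form, C5-C7 and O6-C9, and a six-membered ring closes in the product `CO[C@@H:9]1[CH2:7][CH2:5][CH:3]=[CH:2][O:6]1`. C3-C2 rises to a double bond, while C5-C3, C2-O6 and C7-C9 each drop to a single bond. The saddle point has the endo shape, with methoxy as the reference group. It was optimised, with the minima on both sides, at B3LYP-D3(BJ)/def2-SVP, and each further level is a single point on those structures.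

How high is the barrier of this step, and how much energy separates its two sides? How far do these numbers differ from level to level? Unless something else is named, barriers are counted from the separated molecules and given in electronic energy, in the gas phase, at B3LYP-D3(BJ)/def2-SVP. For the step as drawn, the calculation gives a barrier of 10.7 kcal/mol above the separated molecules, in electronic energy at B3LYP-D3(BJ)/def2-SVP in the gas phase. Its overall balance is a reaction energy of -35.1 kcal/mol between the separate, relaxed molecules of the two sides, in electronic energy at B3LYP-D3(BJ)/def2-SVP in the gas phase.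

The first single point uses the same functional in another basis set, and it yields a barrier of 15.0 kcal/mol above the separated molecules, in electronic energy at B3LYP-D3(BJ)/def2-TZVP//B3LYP-D3(BJ)/def2-SVP in the gas phase. The two sides there stand at a reaction energy of -27.3 kcal/mol between the separate, relaxed molecules of the two sides, in electronic energy at B3LYP-D3(BJ)/def2-TZVP//B3LYP-D3(BJ)/def2-SVP in the gas phase. From B3LYP-D3(BJ)/def2-SVP to B3LYP-D3(BJ)/def2-TZVP//B3LYP-D3(BJ)/def2-SVP the barrier, counted from the separated molecules, rises by 4.3 kcal/mol; both barriers are in electronic energy in the gas phase.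

A different functional in the original basis set comes next, with a barrier of 8.7 kcal/mol above the separated molecules, in electronic energy at PBE0-D3(BJ)/def2-SVP//B3LYP-D3(BJ)/def2-SVP in the gas phase. Its balance for the step is a reaction energy of -44.1 kcal/mol between the separate, relaxed molecules of the two sides, in electronic energy at PBE0-D3(BJ)/def2-SVP//B3LYP-D3(BJ)/def2-SVP in the gas phase. From B3LYP-D3(BJ)/def2-SVP to PBE0-D3(BJ)/def2-SVP//B3LYP-D3(BJ)/def2-SVP the barrier, counted from the separated molecules, falls by 2.0 kcal/mol; both barriers are in electronic energy in the gas phase.

A further functional then appears in two basis sets. The original basis set gives a barrier of 14.2 kcal/mol above the separated molecules, in electronic energy at ωB97X-D/def2-SVP//B3LYP-D3(BJ)/def2-SVP in the gas phase, alongside a reaction energy of -40.4 kcal/mol between the separate, relaxed molecules of the two sides, in electronic energy at ωB97X-D/def2-SVP//B3LYP-D3(BJ)/def2-SVP in the gas phase. From B3LYP-D3(BJ)/def2-SVP to ωB97X-D/def2-SVP//B3LYP-D3(BJ)/def2-SVP the barrier, counted from the separated molecules, rises by 3.5 kcal/mol; both barriers are in electronic energy in the gas phase. Its partner level gives a barrier of 16.9 kcal/mol above the separated molecules, in electronic energy at ωB97X-D/6-311+G(d,p)//B3LYP-D3(BJ)/def2-SVP in the gas phase, alongside a reaction energy of -33.6 kcal/mol between the separate, relaxed molecules of the two sides, in electronic energy at ωB97X-D/6-311+G(d,p)//B3LYP-D3(BJ)/def2-SVP in the gas phase. From B3LYP-D3(BJ)/def2-SVP to ωB97X-D/6-311+G(d,p)//B3LYP-D3(BJ)/def2-SVP the barrier, counted from the separated molecules, rises by 6.2 kcal/mol; both barriers are in electronic energy in the gas phase.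

The remaining level pairs a fourth functional with the basis set of the first single point, and the calculation arrives at a barrier of 18.0 kcal/mol above the separated molecules, in electronic energy at ωB97M-V/def2-TZVP//B3LYP-D3(BJ)/def2-SVP in the gas phase. For the two sides of the step it has a reaction energy of -34.8 kcal/mol between the separate, relaxed molecules of the two sides, in electronic energy at ωB97M-V/def2-TZVP//B3LYP-D3(BJ)/def2-SVP in the gas phase. From B3LYP-D3(BJ)/def2-SVP to ωB97M-V/def2-TZVP//B3LYP-D3(BJ)/def2-SVP the barrier, counted from the separated molecules, rises by 7.3 kcal/mol; both barriers are in electronic energy in the gas phase.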